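`O=C(C(F)(F)F)[C:9]1=[CH:4][CH2:6][N:7]=[N:3][CH2:8]1`

A: The trifluoroacetyl group sits on C9, a ring carbon joined by its double bond to C4. Next to C9 stands the methylene C8, which carries N3; next to C4 stands the methylene C6, which carries N7. N3 and N7 are joined by a double bond, so the ring has six atoms.

B: Draw the whole step.

A: The step runs `O=C(C(F)(F)F)[C:9]1=[CH:4][CH2:6][N:7]=[N:3][CH2:8]1>>O=C(C(F)(F)F)[C:9]([CH:4]=[CH2:6])=[CH2:8].[N:7]#[N:3]`.

B: Which bonds change?

A: C6-N7 and C8-N3 break, and N3 and N7 leave as one molecule. C6-C4 and C9-C8 rise to double bonds, N3-N7 rises to a triple bond, and C4-C9 drops to a single bond. The step drawn here, read from left to right, is a retro-Diels-Alder loss of dinitrogen from a 3,6-dihydropyridazine to a diene.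

B: What would one expect from these structures alone?

A: The forecaster reasoned that dinitrogen would be a very stable product, so it expected an early transition state.

B: And the trifluoroacetyl group on C9?

A: The forecaster thought the new double bond at C9-C8 would be conjugated with the carbonyl. It expected C8-N3 to lengthen ahead of C6-N7. It pictured one concerted stage with one transition state and no intermediate. The forecaster argued that the acyl group should trim the barrier a little.

B: Then let us follow the path. What are the ground rules for the numbers?

A: The level is B3LYP-D3(BJ)/def2-SVP in the gas phase and the energies are given in electronic energy, unless something else is named; a barrier is counted from the minimum at the reactant end of the path. Bond orders are Wiberg bond orders in the IAO basis.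

B: Take C6-N7 and C8-N3 near the reactant end. Where do they stand?

A: 1% into the stretch of the path in which the bonds change, the electronic energy at B3LYP-D3(BJ)/def2-SVP in the gas phase stands at 1.9 kcal/mol above the minimum at the reactant end of the path; C6-N7 is 1.60 Å long (bond order 0.86), C8-N3 is 1.54 Å long (0.91).

B: Where does the transition state lie?

A: The transition state comes at 27% of the stretch of the path in which the bonds change. The blind forecast that the transition state would be early holds: judged by how far the bond changes have come at the transition state, 37% on average (under 40% early, over 60% late), the transition state is early; the per cent of the stretch says where it lies on the way, which is another measure.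

B: How many stages does the path have?

A: The blind forecast that the path would run in one stage holds: along the path the bonds change in one stage.

B: And the sequence of the two breaking bonds?

A: The forecast that C8-N3 would change before C6-N7 along the path has the numbers leaning against it: they put C6-N7 ahead, though not by enough on every measure for a firm call.

B: How high is the climb to the transition state?

A: The calculation arrives at a barrier in electronic energy above the minimum at the reactant end of the path at ωB97M-V/def2-TZVP//B3LYP-D3(BJ)/def2-SVP in the gas phase that comes to 11.2 kcal/mol. Beside it stands a barrier in electronic energy above the minimum at the reactant end of the path at B3LYP-D3(BJ)/def2-SVP in the gas phase that comes to 8.0 kcal/mol. The blind forecast of 28.0 kcal/mol for the barrier in electronic energy above the minimum at the reactant end of the path at B3LYP-D3(BJ)/def2-SVP in the gas phase lies 20.0 kcal/mol over the calculated value.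

B: Past the transition state, what do C6-N7 and C8-N3 look like?

A: 75% into the stretch of the path in which the bonds change, the electronic energy at B3LYP-D3(BJ)/def2-SVP in the gas phase stands at 12.2 kcal/mol below the minimum at the reactant end of the path; C6-N7 is 2.38 Å long (bond order 0.09), C8-N3 is 2.23 Å long (0.13). At 75% of that stretch the path is not yet at its end: the energy there lies 18.2 kcal/mol above the minimum at the product end of the path. The step closes with a reaction energy in electronic energy between the minima at the two ends of the path at B3LYP-D3(BJ)/def2-SVP in the gas phase that comes to -30.4 kcal/mol. For steps of this kind the more reliable ωB97M-V/def2-TZVP puts the reaction energy about 5 kcal/mol lower than B3LYP-D3(BJ)/def2-SVP does, which would make it about -35 kcal/mol for this step.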